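Start with the groups on the reacting atoms, as you find them in `O=[c:1]1[o:7][n:8][c:2]([CH2:4]CC2CCC2)[o:5]1>>O=[C:1]=[O:7].C1CC(C[CH2:4][N:8]=[C:2]=[O:5])C1`: C2 carries the methylene carbon C4 of a side chain, and C1 carries a carbonyl oxygen that stands outside the ring.

As drawn, from left to right, this step is a loss of carbon dioxide from a dioxazolone to an isocyanate (the Lossen type).

What is the molecule on the left? It is a five-membered ring that runs C1, O7, N8, C2, O5 and back to C1. The side chain holds only carbon and hydrogen: C4 has two hydrogens, a second methylene comes next, and a cyclobutane ring ends the chain. Neither N8 nor O7 bears a substituent on the left; each has just its two ring bonds.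

What stands on the right? Two molecules. One is carbon dioxide, `O=[C:1]=[O:7]`, made of C1, O7 and the carbonyl oxygen. The other is the isocyanate `[O:5]=[C:2]=[N:8][CH2:4]CC1CCC1`, where N8, C2 and O5 stand in a row at the end of the chain.

Which bond is new on the product side? C4-N8 forms, so the side chain now sits on nitrogen. Which bonds are gone? C4-C2, N8-O7 and C1-O5 break. C2-O5 rises to a double bond, and O7-C1 rises to a double bond as well.

Both reaction energies are taken between the separate, relaxed molecules of the two sides, the reactant side's energy being taken off the product side's; throughout this class one molecule becomes two; everything here is at B3LYP-D3(BJ)/def2-SVP in the gas phase, the geometries and harmonic frequencies too.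

This step has an electronic reaction energy of -38.1 kcal/mol; with zero-point energy it stands at -40.8 kcal/mol: a correction of -2.7 kcal/mol.

Zero-point energy is what vibrations hold even at absolute zero; one molecule ends as two, so some vibrations have turned into free motion, and the product side holds less zero-point energy.

Across all classes, over 8,144 computed steps in which one molecule becomes two (none larger than 24 non-hydrogen atoms), -3.8 kcal/mol is the median correction, and from -5.0 kcal/mol to -2.4 kcal/mol lie four in five; for any such step of a class not counted here: take 3.8 kcal/mol off its electronic reaction energy; margin 1.4 kcal/mol.

In this class by itself 256 steps are counted: a median correction of -2.6 kcal/mol, with four in five from -2.8 kcal/mol to -2.5 kcal/mol; this step lies inside that range.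

Knowing the class sharpens the estimate: take 2.6 kcal/mol off the electronic reaction energy of a further step to reach the one with zero-point energy, margin 0.2 kcal/mol (how far that range reaches from its median); neither margin says how accurate a reaction energy is at this level: each measures the spread of the correction.

On this step the coarser rule gives -41.9 kcal/mol against -40.8 kcal/mol computed: 1.1 kcal/mol apart, inside the coarser rule's margin of 1.4 kcal/mol.

The class's rule, worked likewise: -38.1 kcal/mol less 2.6 kcal/mol gives -40.7 kcal/mol, 0.1 kcal/mol from the computed -40.8 kcal/mol, inside the class's margin of 0.2 kcal/mol; of the two the class's rule lands nearer.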